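What does the forecaster have in front of it? It has the two structures, the list of bonds that change, the level, the medium and the question, and no number from the calculation reaches it. We put the reaction on the board: `[H]/[N:4]=[CH:6]/N.C/[N:7]=[CH:9]\[CH:3](C)N>>C[N:7](/[CH:9]=[C:3](\C)N)[CH:6](N)[NH2:4]`. Partner A is `C/[N:7]=[CH:9]\[CH:3](C)N`, which bears C3, H3, N7 and C9, and partner B is `[H]/[N:4]=[CH:6]/N`, which bears N4 and C6.

Let us read the drawing. In partner A, C3 carries a methyl group, an amino group and H3, and it is joined to C9. C9 is doubly bonded to N7, which carries a methyl group. In partner B, C6 carries an amino group and is doubly bonded to N4. Across the arrow, C3-H3 breaks, N4-H3 forms and C6-N7 forms. N7-C9 drops to a single bond, C3-C9 rises to a double bond and C6-N4 drops to a single bond. H3, C3, C9, N7, C6 and N4 make up a ring of six atoms at the transition state.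

The forecaster reasoned that H3 would move from C3 to N4 in one concerted event with the closure between N7 and C6. It thought the amino group on C3 would make H3 easier to remove. It expected the same group to stabilize the new double bond between C9 and C3. The amino group on C6 should be a mild drawback, since it should leave C6 less electrophilic. The forecaster judged that the donating groups would somewhat lower a barrier of the kind expected for ene reactions with heteroatom partners. It guessed a figure for that barrier above the complex of the two partners. The forecaster expected H3 to sit near the midpoint between C3 and N4, which would make the transition state central. It guessed one length for C3-H3 and one for N4-H3.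

Now we turn to the computed structures and take the moving hydrogen. The optimised structures have a C3-H3 distance of 1.10 Å at the reactant end of the path and then a C3-H3 distance of 1.59 Å at the transition state. The forecast of 1.36 Å for C3-H3 came out 0.23 Å too short.

On the nitrogen side, the computed path ends with an N4-H3 distance of 1.02 Å at the product end of the path and passes through an N4-H3 distance of 1.19 Å at the transition state. The forecast of 1.32 Å for N4-H3 came out 0.13 Å too long.

Between the partners themselves we find a C6-N7 distance of 2.50 Å and a C6-N7 distance of 1.47 Å at the product end of the path.

To say how far each bond has come we need a measure: bond orders are Wiberg bond orders in the IAO basis and charges are IAO charges, at B3LYP-D3(BJ)/def2-SVP. The calculation has a bond order of 0.59 for N4-H3 at the transition state, a bond order of 0.16 for C6-N7 and a bond order of 0.27 for C3-H3. The three remaining bonds of the ring carry a bond order of 1.29 for C3-C9, a bond order of 1.56 for N7-C9 and a bond order of 1.44 for C6-N4. N4-H3 has made 64% of its change in bond order, and C3-H3 has made 71% of its change in bond order. C6-N7 has made 17% of its change in bond order. On average the three forming and breaking bonds stand at 51% of their change in bond order. Next to that stands a synchronicity of 0.66 at the transition state.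

As to the look of the transition state, the blind forecast that the transition state would be central holds: the saddle point is central. The path has a single stage, and along the path C3-H3 and N4-H3 change together. Along the path C6-N7 lags behind N4-H3.

Let us follow the charges on the atoms around the hydrogen. H3 has 0.12 e on H3 at the reactant end of the path and then 0.22 e on H3 at the transition state. For the nitrogen that receives it we have -0.54 e on N4 at the reactant end of the path and then -0.45 e on N4 at the transition state. N7 has -0.28 e on N7 at the reactant end of the path and then -0.40 e on N7 at the transition state.

Now the energies. Unless something else is named, an energy here is an electronic energy at ωB97M-V/def2-TZVP on geometries from B3LYP-D3(BJ)/def2-SVP in the gas phase, and a barrier is counted from the complex of the two partners. Between the two ends of the path the calculation has a reaction energy in electronic energy between the minima at the two ends of the path at ωB97M-V/def2-TZVP//B3LYP-D3(BJ)/def2-SVP in the gas phase that comes to 4.3 kcal/mol.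

On the orbitals of the partners, partner A has the HOMO of partner A at -6.1 eV at B3LYP-D3(BJ)/def2-SVP and the LUMO of partner A at -0.1 eV at B3LYP-D3(BJ)/def2-SVP. Partner B has the HOMO of partner B at -6.4 eV at B3LYP-D3(BJ)/def2-SVP and the LUMO of partner B at 1.0 eV at B3LYP-D3(BJ)/def2-SVP. The gap from the HOMO of partner A to the LUMO of partner B at B3LYP-D3(BJ)/def2-SVP, 7.1 eV, is larger than the gap from the HOMO of partner B to the LUMO of partner A at B3LYP-D3(BJ)/def2-SVP, 6.4 eV.

Next we pull the transition state apart into its two partners. The 48.7 kcal/mol of electronic energy to distort partner A, the 2.9 kcal/mol of electronic energy to distort partner B and the electronic interaction energy of -26.5 kcal/mol between them add up to the barrier of 25.1 kcal/mol in electronic energy above the separated molecules at B3LYP-D3(BJ)/def2-SVP in the gas phase.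

The number we came for is a barrier in electronic energy above the complex of the two partners at ωB97M-V/def2-TZVP//B3LYP-D3(BJ)/def2-SVP in the gas phase that comes to 45.8 kcal/mol. The blind forecast of 30.0 kcal/mol for the barrier in electronic energy above the complex of the two partners at ωB97M-V/def2-TZVP//B3LYP-D3(BJ)/def2-SVP in the gas phase came out 15.8 kcal/mol too low.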